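I read the drawing before anything else. The ring is `O=c1o[cH:6][cH:9][c:7](C(F)(F)F)[cH:4]1`. C4 stands next to the carbonyl carbon. C6 stands next to the ring oxygen. The trifluoromethyl group sits on C7, and C7 is bonded to C4 and to C9. The partner in one member is `CO[C:1]#[CH:2]`, with the methoxy group on C1 and a hydrogen on C2. The partner in the other member is `[CH:2]#[CH:1]`, with a hydrogen on C1. That is the whole change. Now the reaction as drawn for the methoxy member: `O=c1o[cH:6][cH:9][c:7](C(F)(F)F)[cH:4]1.CO[C:1]#[CH:2]>>CO[C:1]1=[CH:2][C@@H:4]2C(=O)O[C@H:6]1[CH:9]=[C:7]2C(F)(F)F`. C4-C2 forms. C6-C1 forms. The varied group sits directly on an atom that gains a bond.

Before any number, I set down what a forecaster made of these structures alone. The forecaster reasoned that the ester group and the trifluoromethyl group would pull density out of the diene. It reasoned that such a diene would react best with an electron-rich partner. The forecaster thought that bare acetylene would be a sluggish partner. The forecaster expected the oxygen on C1 to donate into the triple bond and to make C2 nucleophilic. It judged that placing C1 on C6 would temper the gain somewhat. The forecaster concluded that the methoxy member would have the lower barrier. It guessed a size for that gap as well.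

Barriers are counted from the separated molecules; unless something else is named they are given in electronic energy, in the gas phase, at ωB97M-V/def2-TZVP//B3LYP-D3(BJ)/def2-SVP. The blind forecast that the methoxy member would have the lower barrier holds: the barrier in electronic energy above the separated molecules at ωB97M-V/def2-TZVP//B3LYP-D3(BJ)/def2-SVP in the gas phase for the hydrogen member, 21.8 kcal/mol, is higher than that for the methoxy member, 20.4 kcal/mol. The barrier in electronic energy above the separated molecules at ωB97M-V/def2-TZVP//B3LYP-D3(BJ)/def2-SVP in the gas phase of the methoxy member lies 1.4 kcal/mol below that of the hydrogen member. The blind forecast of 4.0 kcal/mol for the gap by which the methoxy member would lie below the other, both barriers taken in electronic energy above the separated molecules at ωB97M-V/def2-TZVP//B3LYP-D3(BJ)/def2-SVP in the gas phase, came out 2.6 kcal/mol too large.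

Next I look at each transition state. The charges are IAO charges and the bond orders are of Wiberg's kind, in the IAO basis, at B3LYP-D3(BJ)/def2-SVP. I start with the bond at the varied atom, C6-C1, and set it beside C4-C2. At the transition state of the methoxy member, C6-C1 and C4-C2 are about equally far along. In the hydrogen member I ask the same of the same two bonds. C6-C1 and C4-C2 are about equally far along at the transition state of the hydrogen member. Now each bond across the pair, with the charges on the two ring termini. The two members are about the same in the share of its change in bond order that C4-C2 has made, the share of its change in bond order that C6-C1 has made, the charge on C4 and the charge on C6, all at the transition state. Where on the path do the two saddle points sit? The transition state is early in both members. Where does the step end? The reaction energy in electronic energy between the separate, relaxed molecules of the two sides at ωB97M-V/def2-TZVP//B3LYP-D3(BJ)/def2-SVP in the gas phase for the hydrogen member, -41.7 kcal/mol, is higher than that for the methoxy member, -51.7 kcal/mol.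

That leaves the two alkyne carbons. C1 carries the varied group, and here the charge on C1 at the transition state of the hydrogen member, -0.20 e, is more negative than that at the transition state of the methoxy member, 0.14 e. C2 carries a hydrogen in both members, and here the charge on C2 at the transition state of the hydrogen member, -0.17 e, is more positive than that at the transition state of the methoxy member, -0.30 e. Does the barrier go along with the charge on C2 in this pair?

In this pair the lower barrier in electronic energy above the separated molecules at ωB97M-V/def2-TZVP//B3LYP-D3(BJ)/def2-SVP in the gas phase goes with the more negative charge on C2 at the transition state.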